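`C[C:9]1=[N+:2]([O-:4])CCC1.COC(=O)C[C:5]#[CH:1]`

The ring to keep in view has five atoms: C9, N2 and O4 from one molecule, C1 and C5 from the other. The whole step as drawn, with labels on the reacting atoms, is `C[C:9]1=[N+:2]([O-:4])CCC1.COC(=O)C[C:5]#[CH:1]>>COC(=O)C[C:5]1=[CH:1][C@@:9]2(C)CCC[N:2]2[O:4]1`. The step drawn here, read from left to right, is a 1,3-dipolar cycloaddition of a nitrone to an alkyne.

The nitrone: C9 carries a methyl group and is drawn double to N2. N2 carries the formal plus charge, and O4, bonded to N2, carries the formal minus charge. C9 and N2 also belong to a five-membered ring, completed by a chain of three methylene groups that runs from N2 round to C9.

The alkyne: C1 is the terminal carbon and holds its hydrogen. C5 is the inner carbon, triple-bonded to C1, and it carries a methylene group bearing the methyl ester.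

Now the right-hand side. Two bonds form, C9-C1 and O4-C5, and these close the new five-membered ring. C9-N2 drops to a single bond, and the two rings of the product share it. C1-C5 is drawn double on this side, with C1 keeping its hydrogen and C5 keeping the ester side chain. C9 now has four neighbours: the methyl carbon, a ring methylene, N2 and C1. Neither N2 nor O4 is drawn with a formal charge any more.

Two conventions for these notes. Here, unless the sentence names something else, read every energy as electronic energy at B3LYP-D3(BJ)/def2-SVP in the gas phase and every barrier as measured from the complex of the two partners. Also, by bond order is meant the Wiberg bond order in the IAO basis, by charge the IAO charge.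

Which distances separate C9 from C1 and O4 from C5 on the rising part of the path? Once 25% of the stretch of the path in which the bonds change lies behind, the electronic energy at B3LYP-D3(BJ)/def2-SVP in the gas phase has come to 17.9 kcal/mol above the complex of the two partners; C9-C1 measures 2.33 Å (bond order 0.18), O4-C5 measures 2.26 Å (0.17).

Where does the transition state lie? The transition state lies at 40% of the stretch of the path in which the bonds change.

How high does the energy stand at that point? The calculation gives a barrier of 20.5 kcal/mol in electronic energy above the complex of the two partners at B3LYP-D3(BJ)/def2-SVP in the gas phase. Beside it stands a barrier of 22.7 kcal/mol in electronic energy above the complex of the two partners at ωB97M-V/def2-TZVP//B3LYP-D3(BJ)/def2-SVP in the gas phase.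

How far have the two forming bonds come by then? The two forming bonds have made 33% of their change in bond order at the transition state, on average: by that measure (under 40% early, over 60% late) it is early; where it lies on the way, in per cent of the stretch, is another measure. The path has a single stage.

What do C9-C1 and O4-C5 look like beyond the transition state? Once 73% of the stretch of the path in which the bonds change lies behind, the electronic energy at B3LYP-D3(BJ)/def2-SVP in the gas phase has come to 0.7 kcal/mol above the complex of the two partners; C9-C1 measures 1.79 Å (bond order 0.80), O4-C5 measures 1.73 Å (0.74).

From the point at 73% of that stretch the energy has 35.1 kcal/mol yet to fall to the minimum at the product end of the path. The step has a reaction energy that comes to -34.4 kcal/mol in electronic energy between the minima at the two ends of the path at B3LYP-D3(BJ)/def2-SVP in the gas phase.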